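The forecaster could see the two drawn structures, the list of bonds that change, and the method to be used. It could see no energy, no distance and no picture of the saddle point.

The drawings are quickly read. The reactant is `[H]/N=C(ON)/[N:8]=[CH:5]\C`, and the product is `[H]/N=C(ON)/[NH+:8]=[C-:5]\C`. C5 carries a methyl group and the hydrogen H5, and it is double-bonded to N8. Between the two drawings C5-H5 breaks and N8-H5 forms. In the product N8 has a formal positive charge and C5 a formal negative one. C5, N8 and H5 are the three reacting atoms, so the transition state holds a ring of three atoms.

The forecaster reasoned that a hydrogen bridging two neighbouring atoms in such a tight ring should be costly, since neither partial bond could be well directed. It expected the product to be poor in energy too, since charges would be separated with no solvent to support them. In the forecaster's view the methyl group on C5 would do nothing to help the negative carbon. It thought that the group on N8 might spread part of the positive charge, but it judged that this would not be enough to change the outlook. From a product placed so high above the reactant, the forecaster inferred that the transition state should look like the product. It pictured the bond from carbon to hydrogen as stretched, and it expected the hydrogen to sit somewhat closer to nitrogen than to carbon.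

Now the calculation, geometry first. The saddle point shows lengths of 1.19 Å for N8-H5 and 1.34 Å for C5-H5 at the transition state. To judge how much bonding is left in each contact one needs bond orders, and the bond orders are of Wiberg's kind, in the IAO basis and the charges are IAO charges, at B3LYP-D3(BJ)/def2-SVP on the data set's geometries. The calculation gives a bond order of 0.45 for N8-H5 at the transition state and a bond order of 0.40 for C5-H5. On how far each has come: N8-H5 has made 51% of its change in bond order, and C5-H5 has made 57% of its change in bond order. For the pair as a whole, on average the two forming and breaking bonds stand at 54% of their change in bond order. The bond between the two heavy atoms of the ring is also touched, and the calculation gives a bond order of 1.74 for C5-N8. The charges in the ring come out as C5 with a charge of -0.10 e, H5 with a charge of 0.34 e and N8 with a charge of -0.32 e.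

Next comes the question of how high this saddle point stands. For what follows, the level is B3LYP-D3/TZVP in the gas phase and the energies are given in electronic energy, unless something else is named; a barrier is counted from the reactant as the data set optimised it on its own. The energies are the RGD1 data set's own, at B3LYP-D3/TZVP; the set assigned the saddle point to this reaction with a trained classifier and reports no path followed from it at a DFT level; bond orders and charges are ours, at B3LYP-D3(BJ)/def2-SVP on the data set's geometries. The calculation gives a barrier of 85.0 kcal/mol in electronic energy at B3LYP-D3/TZVP in the gas phase (above the reactant as the data set optimised it on its own). For the balance of the two sides it gives a reaction energy of 41.5 kcal/mol in electronic energy at B3LYP-D3/TZVP in the gas phase (between the molecules of the two sides, each as the data set optimised it on its own). For the way back, from the charged product to the imine, it gives a 43.5 kcal/mol reverse barrier in electronic energy at B3LYP-D3/TZVP in the gas phase (above the product as the data set optimised it on its own).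

That leaves the four guesses, taken one by one. On the new bond to nitrogen: the blind forecast of 1.28 Å for N8-H5 at the transition state came out 0.09 Å too long, which counts as a hit. On the old bond to carbon: the forecast of 1.38 Å for C5-H5 came out 0.04 Å too long, which counts as a hit. On the look of the saddle point: the blind forecast that the transition state would be late does not hold: the saddle point is central. On the height of the climb: the blind forecast of 72.0 kcal/mol for the barrier in electronic energy at B3LYP-D3/TZVP in the gas phase (above the reactant as the data set optimised it on its own) came out 13.0 kcal/mol too low.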